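`COc1ccc(C[CH2:3][C:1](=O)[CH:5]=[N+:2]=[N-:8])cc1`

Two neighbours flank the carbonyl carbon C1 in the reactant `COc1ccc(C[CH2:3][C:1](=O)[CH:5]=[N+:2]=[N-:8])cc1`. On one side stands the methine carbon C5, which carries one hydrogen and the diazo group made up of N2 and N8. On the other side stands the methylene carbon C3. As drawn, N2 bears the formal positive charge and N8 the formal negative charge. C3 is bonded to a second methylene carbon, which has no label, and that carbon is bonded to a benzene ring with a methoxy group in the para position. The reacting atoms are therefore C1, C3, C5, N2 and N8, and the ring and its methoxy group lie two carbons away from the nearest of them. The whole reaction reads `COc1ccc(C[CH2:3][C:1](=O)[CH:5]=[N+:2]=[N-:8])cc1>>COc1ccc(C[CH2:3][CH:5]=[C:1]=O)cc1.[N:2]#[N:8]`. The step drawn here, read from left to right, is a Wolff rearrangement.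

One bond forms and two break. C5-N2 breaks, and N2 and N8 leave as dinitrogen, `[N:2]#[N:8]`, where N2-N8 is drawn as a triple bond; in the reactant the same pair is drawn with a double bond. C3-C1 breaks and C3-C5 forms as a new bond, in the same step, so the chain carbon C3 exchanges C1 for C5 as its partner. C1-C5 rises to a double bond. The new unit in `COc1ccc(C[CH2:3][CH:5]=[C:1]=O)cc1` is a ketene: C5 now bears C3 and its hydrogen, and C1 bears C5 and the oxygen alone. The formal charges of the diazo group have no counterpart on the right of the arrow, where both products are drawn neutral.

The geometries come from B3LYP-D3(BJ)/def2-SVP; the barriers, electronic energies in the gas phase, count from the reactant at its lowest located minimum. 44.1 kcal/mol at B3LYP-D3(BJ)/def2-SVP, 38.5 kcal/mol at B3LYP-D3(BJ)/def2-TZVP: this step's barrier moves by -5.6 kcal/mol between the two. The 101 steps of its class computed alike show -5.7 kcal/mol in the median for that change, eight of ten between -6.2 kcal/mol and -4.9 kcal/mol: this step lies inside that span. What to allow for on a next step of this class computed alike: 0.8 kcal/mol around the barrier at B3LYP-D3(BJ)/def2-SVP with the class's median added, as in eight of ten or more of these steps. For this step too the sum came within the allowance: 38.4 kcal/mol, 0.1 kcal/mol from its barrier at B3LYP-D3(BJ)/def2-TZVP; with nothing added the two barriers lie 5.6 kcal/mol apart; this step is itself among the 101 steps counted.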